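`C=[C:3](/[N:7]=[N:9]/C)[C:5](C)=O`

The reactant is built around C3. That carbon carries a terminal methylene group through a double bond, the azo nitrogen N7 through a single bond, and an acetyl group through its carbonyl carbon C5. N7 is double-bonded to N9, and N9 bears a methyl group. Neither end of the reaction holds a ring as drawn.

The reaction as drawn is `C=[C:3](/[N:7]=[N:9]/C)[C:5](C)=O>>C=[C:3]=[N:7][N:9](C)[C:5](C)=O`.

Reading the two sides against each other, the acetyl group leaves C3 and arrives on N9. C5-N9 forms and C5-C3 breaks. C3-N7 rises to a double bond, and N7-N9 drops to a single bond. The methylene group stays on C3, the methyl group stays on N9, and C5 keeps its own methyl group and its oxygen. At the transition state the reacting atoms C3, N7, N9 and C5 form a ring of four atoms.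

What would the structures lead one to expect? The forecaster reasoned that the lone pair on N9 would attack the electrophilic carbon C5. It expected the carbonyl oxygen to take up the excess electron density, and it pictured C5 as briefly tetrahedral. C5-N9 formation should therefore lead, and C5-C3 cleavage should come only once that attack was advanced. The forecaster reasoned that the electrons of the breaking bond would then flow toward N7.

The same picture should decide the shape of the path. The forecaster expected one saddle dominated by the addition of nitrogen to the carbonyl, and it expected a flat region beyond it where the carbon-carbon bond would be lost. The forecaster concluded that the path would run in two stages through one transition state.

The height and the position of the saddle were argued separately. The forecaster argued that the four-membered arrangement would cost energy, and it judged that neither the azo nitrogen nor the methyl ketone would be a strong partner. The forecaster expected the new amide-type linkage to offset the lost azo-alkene conjugation in part, and it concluded that the transition state would be central.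

Now the calculation. Unless something else is named, an energy here is an electronic energy at B3LYP-D3(BJ)/def2-SVP in the gas phase, and a barrier is counted from the minimum at the reactant end of the path. Bond orders are Wiberg bond orders in the IAO basis.

Where on the path does the transition state lie? The transition state comes at 49% of the stretch of the path in which the bonds change. The blind forecast that the transition state would be central holds: judged by how far the bond changes have come, the transition state is central.

How high is that saddle? The climb to it comes out as a 46.2 kcal/mol barrier in electronic energy above the minimum at the reactant end of the path at B3LYP-D3(BJ)/def2-SVP in the gas phase. Beside it stands a 50.0 kcal/mol barrier in electronic energy above the minimum at the reactant end of the path at ωB97M-V/def2-TZVP//B3LYP-D3(BJ)/def2-SVP in the gas phase. For the height, the blind forecast of 33.0 kcal/mol for the barrier in electronic energy above the minimum at the reactant end of the path at B3LYP-D3(BJ)/def2-SVP in the gas phase was 13.2 kcal/mol too low.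

What do the two bonds at C5 look like close to the top of the climb? This is the place to compare the bond to N9 with the bond to C3. 50% into the stretch of the path in which the bonds change, the electronic energy at B3LYP-D3(BJ)/def2-SVP in the gas phase stands at 45.9 kcal/mol above the minimum at the reactant end of the path; C5-N9 is 1.55 Å long (bond order 0.79), C5-C3 is 1.97 Å long (0.42).

Do these two bonds change together or one after the other? The measure to ask for is the point at which each bond is halfway through its change. C5-N9 is half changed at 41% of the stretch of the path in which the bonds change, and C5-C3 is half changed at 48% of that stretch. The blind forecast that C5-N9 would change before C5-C3 along the path has the numbers leaning its way: they put C5-N9 ahead, though not by enough on every measure for a firm call.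

And the shape of the whole path? The forecast that the path would run in two stages does not hold: along the path the bonds change in one stage.

The next place to look is the far edge of the stretch, with the same two bonds at C5 in view. 100% into the stretch of the path in which the bonds change, the electronic energy at B3LYP-D3(BJ)/def2-SVP in the gas phase stands at 7.9 kcal/mol above the minimum at the reactant end of the path; C5-N9 is 1.44 Å long (bond order 0.99), C5-C3 is 2.68 Å long (0.01). The point at 100% of that stretch is not the path's end: its energy stands 12.0 kcal/mol above the minimum at the product end of the path. The calculation gives a -4.1 kcal/mol reaction energy in electronic energy between the minima at the two ends of the path at B3LYP-D3(BJ)/def2-SVP in the gas phase.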